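`O=C1CC[N+:6](=[CH2:5])[N-:2]1.C[Se][CH:3]=[CH2:8]`

What is the barrier of the step below, and what margin does it call for on a further step? A carbonyl group sits next to N2 and a methylseleno group sits on C3 in the reaction `O=C1CC[N+:6](=[CH2:5])[N-:2]1.C[Se][CH:3]=[CH2:8]>>C[Se][C@H:3]1[CH2:5][N:6]2CCC(=O)[N:2]2[CH2:8]1`. The step drawn here, read from left to right, is a 1,3-dipolar cycloaddition of an azomethine imine to an alkene. The dipole is a five-membered ring of N2, N6, two methylene carbons and the carbonyl carbon. N2 bears the negative formal charge and is bonded to the carbonyl carbon and to N6. N6 bears the positive formal charge and a double bond to the exocyclic methylene carbon C5. In the alkene, C3 carries the methylseleno group and one hydrogen, and the terminal carbon C8 carries two hydrogens. Two bonds form: C5-C3 and N2-C8. C5-N6 drops to a single bond, and C3-C8 drops to a single bond. The product has a new five-membered ring, fused to the old ring along the nitrogen-nitrogen bond. Both nitrogens are now neutral, C5 and C8 are ring methylene groups, and C3 is a stereocentre bearing the methylseleno group and one hydrogen. One level throughout, B3LYP-D3(BJ)/def2-SVP, gas phase, geometries and harmonic frequencies included; in this class two molecules meet at the saddle point; each barrier is taken from the separated molecules. The transition state computed for this step is the exo one; the endo one lies lower in energy. Vibrations keep half a quantum each even at absolute zero: the zero-point energy; its change on the way to the saddle point goes into the barrier. This step has an electronic barrier of 7.8 kcal/mol; with zero-point energy it stands at 9.4 kcal/mol: a correction of +1.6 kcal/mol. With 339 of the class's steps counted the median correction is +1.6 kcal/mol; four in five range from +1.2 kcal/mol to +1.8 kcal/mol; the step told here lies inside that range. A margin of 0.4 kcal/mol around the electronic barrier plus 1.6 kcal/mol took in at least four in five of these steps: keep it for a further step. For this step the sum is 9.4 kcal/mol, the computed barrier 9.4 kcal/mol: a gap of 0.0 kcal/mol, inside the margin.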